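At the reactant end of the path there are two separate molecules and none of the bond changes has yet taken place. One is the azide `N#CC[N:5]=[N+:9]=[N-:3]`, in which N5 carries a cyanomethyl group and is joined through the central, formally positive N9 to the terminal, formally negative N3. The other is the alkene `N#CC[CH:7]=[CH2:8]`, whose double bond runs between C7, the carbon that bears a cyanomethyl group, and the unsubstituted methylene end C8. The product `N#CC[N:5]1[N:9]=[N:3][CH2:8][C@H:7]1CC#N` is a ring of five atoms as drawn, built from the three nitrogen atoms and the two alkene carbons.

Reading the two sides against each other gives the list of changes. N5-C7 forms, and N3-C8 forms. C7-C8 drops to a single bond, and N5-N9 drops to a single bond as well. The substituted nitrogen thus ends up next to the substituted carbon, and the terminal nitrogen next to the methylene carbon. At the transition state the reacting atoms form a ring of five atoms.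

The drawings leave several things open. Where on the path does the transition state lie? How high is it? How long are the two new bonds at points beyond it, and what bond orders do they have there? Do the changes come in one stage or in several?

Two conventions are needed for what follows. Throughout, energies are given in electronic energy at B3LYP-D3(BJ)/def2-SVP in the gas phase, unless something else is named, and a barrier is counted from the complex of the two partners. For the electronic structure, the bond orders are of Wiberg's kind, in the IAO basis and the charges are IAO charges.

On the shape of the path, the computed result is that along the path the bonds change in one stage. As to location, the transition state comes at 44% of the stretch of the path in which the bonds change, and judged by how far the bond changes have come, the transition state is early. The climb to that point comes out as an 18.1 kcal/mol barrier in electronic energy above the complex of the two partners at B3LYP-D3(BJ)/def2-SVP in the gas phase. A single-point evaluation on the same geometries yields a 22.6 kcal/mol barrier in electronic energy above the complex of the two partners at ωB97M-V/def2-TZVP//B3LYP-D3(BJ)/def2-SVP in the gas phase.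

The next place to inspect lies just past the saddle point, where the two contacts between the azide termini and the alkene carbons are the quantities of interest. In the calculation, 52% into the stretch of the path in which the bonds change, the electronic energy at B3LYP-D3(BJ)/def2-SVP in the gas phase stands at 17.5 kcal/mol above the complex of the two partners; N5-C7 is 2.09 Å long (bond order 0.41), N3-C8 is 2.03 Å long (0.49). For each new bond there is also a marker of its own progress: N5-C7 is half changed at 58% of the stretch of the path in which the bonds change, while N3-C8 is half changed at 53% of that stretch. These two values are given as they stand, and this discussion draws nothing further from them.

What remains is the product end of the stretch, where the question is how the two bonds of the new ring compare with ordinary single bonds in length and order, and where the energy stands relative to the starting complex. Here the optimised path shows that 98% into the stretch of the path in which the bonds change, the electronic energy at B3LYP-D3(BJ)/def2-SVP in the gas phase stands at 15.0 kcal/mol below the complex of the two partners; N5-C7 is 1.61 Å long (bond order 0.89), N3-C8 is 1.55 Å long (0.95).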